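`CC[C:2]#[N+:1][N-:6]C.N#C[C:7](C#N)=[CH2:4]`

Five atoms make the ring in which everything happens: C2, N1 and N6 from `CC[C:2]#[N+:1][N-:6]C`, and C7 and C4 from `N#C[C:7](C#N)=[CH2:4]`. In the first molecule C2 carries an ethyl group and N6 a methyl group. In the second, C7 carries two cyano groups and C4 is a methylene end. The drawn product `CC[C:2]1=[N:1][N:6](C)[C:7](C#N)(C#N)[CH2:4]1` shows what must change. C2-C4 forms and N6-C7 forms, which closes the ring. C2-N1 drops to a double bond, and C4-C7 drops to a single bond.

So much can be read from the drawings. How high is the saddle point between the two sides? Before any figure can mean something, a sceptic has to ask what kind of energy it is, from where it is counted, and how it was obtained. The convention comes before the answer: what follows is electronic energy at ωB97M-V/def2-TZVP on geometries from B3LYP-D3(BJ)/def2-SVP in the gas phase wherever nothing else is named, with each barrier counted from the separated molecules.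

In that convention the saddle point shows a -6.2 kcal/mol barrier in electronic energy above the separated molecules at ωB97M-V/def2-TZVP//B3LYP-D3(BJ)/def2-SVP in the gas phase. Is this the figure that a chemist means by the barrier? The nuclei vibrate, and with that counted the calculation finds a -5.0 kcal/mol barrier in electronic energy with zero-point energy above the separated molecules at ωB97M-V/def2-TZVP//B3LYP-D3(BJ)/def2-SVP in the gas phase. What does thermal energy do to it? The answer is a -5.4 kcal/mol barrier in enthalpy above the separated molecules at ωB97M-V/def2-TZVP//B3LYP-D3(BJ)/def2-SVP in the gas phase.

What does this step look like in the kind of energy that decides a rate? The harmonic treatment yields a 7.0 kcal/mol barrier in free energy (harmonic, 1 atm) above the separated molecules at ωB97M-V/def2-TZVP//B3LYP-D3(BJ)/def2-SVP in the gas phase. The free energy of activation is the free energy of the saddle point counted from the chosen starting point, and it is the quantity that enters the rate constant through an exponential. As for the size of the move to it, going from electronic energy to free energy (harmonic, 1 atm) at B3LYP-D3(BJ)/def2-SVP in the gas phase raises the barrier, counted from the separated molecules, by 13.2 kcal/mol. Does the handling of the softest vibrations matter? With them treated differently there is a 7.8 kcal/mol barrier in free energy (low modes after Grimme, 1 atm) above the separated molecules at ωB97M-V/def2-TZVP//B3LYP-D3(BJ)/def2-SVP in the gas phase.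

Next the method itself has to be questioned, with every geometry left untouched. What do other levels make of the same saddle point? Side by side, keeping the structures of the saddle point and of the minima on both sides as B3LYP-D3(BJ)/def2-SVP gave them, the barrier in electronic energy above the separated molecules in the gas phase is -10.7 kcal/mol at B3LYP-D3(BJ)/def2-SVP, -3.7 kcal/mol at B3LYP/6-31G(d), -7.4 kcal/mol at M06-2X/6-311+G(d,p), -5.7 kcal/mol at ωB97X-D/def2-TZVP and -6.2 kcal/mol at ωB97M-V/def2-TZVP. Against the level of the geometries, in electronic energy in the gas phase, the change from B3LYP-D3(BJ)/def2-SVP to B3LYP/6-31G(d)//B3LYP-D3(BJ)/def2-SVP raises the barrier, counted from the separated molecules, by 7.0 kcal/mol. Likewise, in electronic energy in the gas phase, the change from B3LYP-D3(BJ)/def2-SVP to M06-2X/6-311+G(d,p)//B3LYP-D3(BJ)/def2-SVP raises the barrier, counted from the separated molecules, by 3.3 kcal/mol. And in electronic energy in the gas phase, the change from B3LYP-D3(BJ)/def2-SVP to ωB97X-D/def2-TZVP//B3LYP-D3(BJ)/def2-SVP raises the barrier, counted from the separated molecules, by 5.1 kcal/mol.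

One question is left over: which standard state is meant? With the other standard state, the computed value is a 5.1 kcal/mol barrier in free energy (harmonic, 1 M) above the separated molecules at ωB97M-V/def2-TZVP//B3LYP-D3(BJ)/def2-SVP in the gas phase.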